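The formyl member: `C[n:6]1[n:4][n:1][c:7](-c2ccccc2C=O)[n:9]1>>C[N-:6][N+:9]#[C:7]c1ccccc1C=O.[N:4]#[N:1]`

The phenyl member: `C[n:6]1[n:4][n:1][c:7](-c2ccccc2-c2ccccc2)[n:9]1>>C[N-:6][N+:9]#[C:7]c1ccccc1-c1ccccc1.[N:4]#[N:1]`

One class holds both reactions shown: taken from left to right as drawn, either one is a loss of dinitrogen from a 2-substituted tetrazole to a nitrile imine.

In both members the left-hand side is a single molecule, a five-membered tetrazole ring of N6, N4, N1, C7 and N9, with a methyl group on N6 and a benzene ring on C7. The right-hand side of each holds two molecules: dinitrogen, made of N4 and N1, and a nitrile imine, an open chain of N6, N9 and C7. The ring bonds C7-N1 and N6-N4 are gone on the right-hand side. No pair of atoms is bonded there that was unbonded on the left-hand side; the right-hand side has instead two triple bonds, N4-N1 in dinitrogen and C7-N9 in the nitrile imine. In the nitrile imine, N6 bears a formal negative charge and N9 a formal positive charge; the tetrazole is drawn with no formal charges. The one group changed from member to member stands on the benzene ring: the formyl member carries a formyl group, the phenyl member a phenyl group, which is a second benzene ring. On both sides of each reaction, this group occupies the position ortho to the ring carbon bonded to C7. It stands on no atom whose bonds change and next to none: the ring carbon bearing it is two bonds from C7, and the group's own attached atom is three bonds from C7.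

The reaction energies compared are electronic ones, for the gas phase; one definition serves both members: right-hand side less left-hand side, taken between the separate, relaxed molecules of the two sides; a difference of 1.0 kcal/mol or less is too close to call; above that, the lower reaction energy is the more negative or less positive one; reactants and products keep the structures optimised at B3LYP-D3(BJ)/def2-SVP, at whichever level their energy is computed.

At B3LYP-D3(BJ)/def2-SVP the formyl member shows a reaction energy of 22.6 kcal/mol, the phenyl member one of 23.1 kcal/mol: too close to call, the difference being 0.5 kcal/mol.

At B3LYP-D3(BJ)/def2-TZVP, 15.0 kcal/mol is computed as the reaction energy of the formyl member, 16.3 kcal/mol as that of the phenyl member; the two differ by 1.3 kcal/mol, with the formyl member the lower.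

On paper, the phenyl member's reaction forwards and the formyl member's backwards add up to an exchange, whose energy is the phenyl member's reaction energy less the formyl member's.

The step from B3LYP-D3(BJ)/def2-SVP to B3LYP-D3(BJ)/def2-TZVP changes the reaction energy of the formyl member by -7.6 kcal/mol and that of the phenyl member by -6.8 kcal/mol; the difference was +0.5 kcal/mol and becomes +1.3 kcal/mol: a change of 0.8 kcal/mol.

In this class, where 46 pairs of 46 reactions are counted, one reaction energy shifts by 6.8 kcal/mol and a pair's difference by 0.3 kcal/mol (median sizes); in eight pairs out of ten the difference changes by 0.8 kcal/mol at most; a lower member is named at B3LYP-D3(BJ)/def2-SVP in 29 pairs; at B3LYP-D3(BJ)/def2-TZVP that member stays lower in 24, gives way in none, and the call is too close in 5; this pair was itself counted.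

In the case of one more pair from this class, the difference at B3LYP-D3(BJ)/def2-SVP is kept as the estimate at B3LYP-D3(BJ)/def2-TZVP, with 0.8 kcal/mol either way covering eight cases out of ten; of the 29 ranked pairs the ranking survives in 24; the 0.3 kcal/mol of a difference compares with 6.8 kcal/mol for a reaction energy on its own: at least double; the counts compare one setting with the other and give no verdict on either level.

Carried over unchanged, this pair's difference would be off by 0.8 kcal/mol, within the 0.8 kcal/mol allowed; and a ranking is possible at B3LYP-D3(BJ)/def2-TZVP (the formyl member lower) but not at B3LYP-D3(BJ)/def2-SVP.

How often such an estimate holds was counted on some computed cases of the class; for further cases it may hold less often.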